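Let us start with what is drawn on the board, `O=C1C[C@@]2(C[C@@H:6]3[C:2](=O)[O:5][C@H:8]2[CH:9]=[CH:4]3)C(=O)O1`. We have a cyclohexene ring spanned by a two-atom bridge. The bridge consists of the carbonyl carbon C2, attached to C6, and the ester oxygen O5, attached to C8. Next to C8 sits a spiro carbon that also belongs to a five-membered anhydride ring, and a methylene group links that spiro carbon back to C6. The ring alkene lies between C4 and C9.

The products are `O=[C:2]=[O:5]` and the diene `O=C1C[C@]2([CH:8]=[CH:9][CH:4]=[CH:6]C2)C(=O)O1`. C6-C2 breaks and C8-O5 breaks. C6-C4 rises to a double bond and C9-C8 rises to a double bond, while C4-C9 drops to a single bond. O5-C2 rises to a double bond in the departing triatomic molecule. The anhydride ring is drawn the same on both sides.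

What would one guess from this alone? The forecaster reasoned that the bridged lactone should sit high in energy, and that release of a very stable small molecule alongside a conjugated diene should make the step clearly favourable in energy. It thought that the spiro anhydride should have only a slight electronic effect, since it was thought to lie outside the six reacting atoms. The forecaster judged that the barrier should lie below that for loss of ethylene from a related bicycle, and that it should lie above that of a simple beta-lactone decarboxylation.

Now we need energies, and a convention for them: energies are given in electronic energy at ωB97M-V/def2-TZVP//B3LYP-D3(BJ)/def2-SVP in the gas phase, unless something else is named, and a barrier is counted from the reactant at its lowest located minimum. For the climb to the saddle point the calculation gives a barrier of 39.5 kcal/mol in electronic energy above the reactant at its lowest located minimum at ωB97M-V/def2-TZVP//B3LYP-D3(BJ)/def2-SVP in the gas phase. On the height, the blind forecast of 32.0 kcal/mol for the barrier in electronic energy above the reactant at its lowest located minimum at ωB97M-V/def2-TZVP//B3LYP-D3(BJ)/def2-SVP in the gas phase came out 7.5 kcal/mol too low. On the balance of the two sides, the blind forecast of -14.0 kcal/mol for the reaction energy in electronic energy between the separate, relaxed molecules of the two sides at ωB97M-V/def2-TZVP//B3LYP-D3(BJ)/def2-SVP in the gas phase came out 10.9 kcal/mol too low.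

We walk through the kinds of energy next. With the vibrational ground level included, going from electronic energy to electronic energy with zero-point energy lowers the barrier, counted from the reactant at its lowest located minimum, by 2.5 kcal/mol. With the thermal terms included, going from electronic energy to enthalpy lowers the barrier, counted from the reactant at its lowest located minimum, by 2.1 kcal/mol. The free energy of activation is the difference in free energy between the saddle point and the reactant, the quantity that enters a rate expression. Here the calculation gives a barrier of 36.5 kcal/mol in free energy (harmonic, 1 atm) above the reactant at its lowest located minimum at ωB97M-V/def2-TZVP//B3LYP-D3(BJ)/def2-SVP in the gas phase. With the other treatment of the soft vibrations we get a barrier of 36.6 kcal/mol in free energy (low modes after Grimme, 1 atm) above the reactant at its lowest located minimum at ωB97M-V/def2-TZVP//B3LYP-D3(BJ)/def2-SVP in the gas phase, and with the other standard state a barrier of 36.6 kcal/mol in free energy (low modes after Grimme, 1 M) above the reactant at its lowest located minimum at ωB97M-V/def2-TZVP//B3LYP-D3(BJ)/def2-SVP in the gas phase.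

Finally we keep the geometry and change the level: the same saddle point gives a barrier in electronic energy above the reactant at its lowest located minimum in the gas phase of 32.5 kcal/mol at B3LYP-D3(BJ)/def2-SVP, 31.8 kcal/mol at B3LYP-D3(BJ)/6-31G(d), 39.6 kcal/mol at M06-2X/6-311+G(d,p), 37.8 kcal/mol at PBE0-D3(BJ)/def2-SVP and 39.5 kcal/mol at ωB97M-V/def2-TZVP. Against the geometry's own level, going from B3LYP-D3(BJ)/def2-SVP to B3LYP-D3(BJ)/6-31G(d)//B3LYP-D3(BJ)/def2-SVP, in electronic energy in the gas phase, moves the barrier by 0.7 kcal/mol, which counts as about the same. For the next functional, going from B3LYP-D3(BJ)/def2-SVP to PBE0-D3(BJ)/def2-SVP//B3LYP-D3(BJ)/def2-SVP, in electronic energy in the gas phase, raises the barrier by 5.3 kcal/mol. And for the remaining one, going from B3LYP-D3(BJ)/def2-SVP to M06-2X/6-311+G(d,p)//B3LYP-D3(BJ)/def2-SVP, in electronic energy in the gas phase, raises the barrier by 7.1 kcal/mol.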